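Notes to self on the ring closure of `CC(=O)/[CH:3]=[CH:8]/COC/[CH:4]=[CH:6]/[CH:2]=[CH2:7]`. Two new bonds have to be made, C7-C3 and C4-C8, and nothing is broken outright. Around them the drawn double bonds shift: C7-C2 drops to a single bond, C6-C4 drops to a single bond, C3-C8 drops to a single bond, and C2-C6 rises to a double bond. The atoms C4, C6, C2 and C7 are the butadiene end of the chain. C3 and C8 are the alkene next to the acetyl group, with the carbonyl carbon attached to C3. An ether tether of three atoms links C8 to C4, so the whole thing happens inside one molecule. The product `CC(=O)[C@@H:3]1[CH2:7][CH:2]=[CH:6][C@@H:4]2COC[C@H:8]21` holds a cyclohexene fused along C4-C8 to a five-membered oxygen ring. The saddle point carries the shape label trans, and in it the acetyl carbonyl group is s-cis to the reacting C3-C8 double bond.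

The saddle point and the minima on both sides were optimised once, at B3LYP-D3(BJ)/def2-SVP; every other level is a single point on those structures. Convention for everything below: the level is B3LYP-D3(BJ)/def2-SVP in the gas phase and the energies are given in electronic energy, unless something else is named; a barrier is counted from the reactant at its lowest located minimum.

What I want to remember is how the barrier of this step depends on the level named with it. What does swapping to the second level with the same basis set do? What does the third level, with the triple-zeta basis set, do?

Shifts before absolute values. For the same basis set, going from B3LYP-D3(BJ)/def2-SVP to PBE0-D3(BJ)/def2-SVP//B3LYP-D3(BJ)/def2-SVP, in electronic energy in the gas phase, lowers the barrier, counted from the reactant at its lowest located minimum, by 2.8 kcal/mol. For the other single point, going from B3LYP-D3(BJ)/def2-SVP to PBE0-D3(BJ)/def2-TZVP//B3LYP-D3(BJ)/def2-SVP, in electronic energy in the gas phase, lowers the barrier, counted from the reactant at its lowest located minimum, by 1.5 kcal/mol.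

Now the barriers themselves, in the same order of levels. The geometry's own level yields an 18.7 kcal/mol barrier in electronic energy above the reactant at its lowest located minimum at B3LYP-D3(BJ)/def2-SVP in the gas phase. Next in line stands a 15.9 kcal/mol barrier in electronic energy above the reactant at its lowest located minimum at PBE0-D3(BJ)/def2-SVP//B3LYP-D3(BJ)/def2-SVP in the gas phase. The remaining single point comes out as a 17.2 kcal/mol barrier in electronic energy above the reactant at its lowest located minimum at PBE0-D3(BJ)/def2-TZVP//B3LYP-D3(BJ)/def2-SVP in the gas phase.

How does the energy of the whole step come out at these three levels? The optimisation level has a reaction energy in electronic energy between the separate, relaxed molecules of the two sides at B3LYP-D3(BJ)/def2-SVP in the gas phase that comes to -28.8 kcal/mol. Computed on the same structures is a reaction energy in electronic energy between the separate, relaxed molecules of the two sides at PBE0-D3(BJ)/def2-SVP//B3LYP-D3(BJ)/def2-SVP in the gas phase that comes to -39.5 kcal/mol. The third entry for my notes is a reaction energy in electronic energy between the separate, relaxed molecules of the two sides at PBE0-D3(BJ)/def2-TZVP//B3LYP-D3(BJ)/def2-SVP in the gas phase that comes to -35.0 kcal/mol.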